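Bonds to sort out in `CO[C:1](C)=[C:4]=O.CCOC[CH:6]=[O:3]>>CCOC[C@H:6]1[C@:1](C)(OC)[C:4](=O)[O:3]1`: C1-C6 forms and C4-O3 forms. Nothing here breaks outright. C1-C4 drops to a single bond, and C6-O3 drops to a single bond. So four bonds change, all of them among four atoms.

Now the partners. The left one is a ketene: C4 is its central carbon, double-bonded to C1 on one side and to its own oxygen on the other. C1 carries a methyl group and a methoxy group and no hydrogen. The right one is an aldehyde: C6 holds a hydrogen and the ethoxymethyl chain, and O3 is its carbonyl oxygen. Reading across the arrow, C1 of the ketene bonds to C6 of the aldehyde, and C4 bonds to O3. That is carbon to carbon at one end and carbon to oxygen at the other.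

What comes out? The product as drawn holds a four-membered ring, a beta-lactone. Walking round it from C1 gives C4, O3, C6 and back to C1. C4 keeps its outer oxygen, now the carbonyl oxygen of the ring ester, and O3 is the ring oxygen. C1 ends up with four neighbours, none of them hydrogen: the methyl carbon, the methoxy oxygen, C4 and C6. C6 ends up with its hydrogen, the chain, O3 and C1. Both are stereocentres as drawn. The methyl, methoxy and ethoxymethyl groups come through unchanged, outside the ring.

All of this is written as one step, with one saddle point between the pair of partners and the product. How high is it?

Each number in a solvent rests on single points at the gas-phase geometries, in electronic energy at B3LYP-D3(BJ)/def2-SVP, and is set against the gas phase; the barrier is counted from the complex of the two partners; up to 0.5 kcal/mol counts as about the same. The calculation gives the step a barrier of 16.0 kcal/mol in the gas phase. Acetonitrile lowers the barrier by 0.2 kcal/mol in the conductor-like model and lowers it by 0.1 kcal/mol in SMD: both count as about the same as in the gas phase. Toluene lowers the barrier by 0.1 kcal/mol in the conductor-like model and raises it by 0.3 kcal/mol in SMD: both count as about the same as in the gas phase. Between the two solvents in the conductor-like model the barrier differs by 0.1 kcal/mol, which counts as about the same. Charges are IAO charges. The labelled atoms are C1, the ketene carbon bearing the methyl and methoxy groups, C4, the central ketene carbon, C6, the aldehyde carbon, and O3, the aldehyde oxygen; at them C1-C6 forms, C4-O3 forms, C1-C4 drops to a single bond and C6-O3 drops to a single bond. The labelled atoms bear about as much charge, whatever its sign, at the transition state as at the reactant end of the path. Take 100 steps computed alike whose labelled atoms bear about as much charge, signs aside, at the transition state: acetonitrile in the conductor-like model lowers the barrier in 51 of them, leaves it about the same in 33 and raises it in 16; this step is among the 33 with about the same barrier; in SMD acetonitrile leaves this step's barrier about the same.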